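The bonds to be made and broken go by the atom labels of this reaction: `C=[C:6]1[O:4][C:8](=O)[C@:7]1(C)C(=O)C(F)(F)F>>C=[C:6]=[C:7](C)C(=O)C(F)(F)F.O=[C:8]=[O:4]`. As drawn, from left to right, this step is a loss of carbon dioxide from a 4-alkylidene beta-lactone to an allene.

Two bonds break, C7-C8 and O4-C6, and both belong to the ring of the reactant. The reactant, `C=[C:6]1[O:4][C:8](=O)[C@:7]1(C)C(=O)C(F)(F)F`, is one molecule with a four-membered ring. The ring runs C6, O4, C8, C7 and back to C6. C8 is the carbonyl carbon of the lactone and carries its second oxygen through a double bond. C6 carries a methylene end through a double bond. C7 is a quaternary carbon: it carries a methyl group and a carbonyl group that ends in a trifluoromethyl group, and it is drawn with a defined configuration.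

On the product side stand two molecules. The allene `C=[C:6]=[C:7](C)C(=O)C(F)(F)F` has its two double bonds at C6, and C7 has no defined configuration in it. The other molecule, `O=[C:8]=[O:4]`, is carbon dioxide, made of C8, O4 and the carbonyl oxygen of the lactone. No bond on the product side joins atoms that were apart in the reactant. The new bonds are second bonds between atoms already linked: C7-C6 rises to a double bond in the allene, and C8-O4 rises to a double bond in carbon dioxide.

Throughout this class one molecule becomes two; the level is B3LYP-D3(BJ)/def2-SVP in the gas phase, for geometries and harmonic frequencies too; both reaction energies are differences between the separate, relaxed molecules of the two sides, product side less reactant side. The correction of this step is -3.0 kcal/mol: its reaction energy is -6.8 kcal/mol in electronic energy and -9.8 kcal/mol with zero-point energy. Zero-point energy is what vibrations hold even at absolute zero; where one molecule splits, some of its vibrations turn into translation and rotation of the two parts, which takes from the product side's zero-point energy. Class aside, over 8,144 computed steps in which one molecule becomes two, none larger than 24 non-hydrogen atoms, the correction has a median of -3.8 kcal/mol, and four in five lie between -5.0 kcal/mol and -2.4 kcal/mol; a step of an unknown class can go by this: take 3.8 kcal/mol off its electronic reaction energy, give or take 1.4 kcal/mol. Within the class, over 60 counted steps, the correction has its median at -3.1 kcal/mol; -3.3 kcal/mol to -2.9 kcal/mol holds four of five; this step's own correction lies inside that range. Knowing the class sharpens the estimate: take 3.1 kcal/mol off the electronic reaction energy of a further step to reach the one with zero-point energy, margin 0.2 kcal/mol (how far that range reaches from its median); the two margins come from how far the corrections scatter; the error of the level itself is in neither. For this step the coarser estimate is -10.6 kcal/mol, the computed value -9.8 kcal/mol: 0.8 kcal/mol away, inside the coarser rule's margin of 1.4 kcal/mol. With the class known, -6.8 kcal/mol less 3.1 kcal/mol comes to -9.9 kcal/mol, which leaves 0.1 kcal/mol to the computed -9.8 kcal/mol, inside the class's margin of 0.2 kcal/mol; of the two the class's rule lands nearer.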